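`C[C:8]1=[CH:4][C@@H:1]2[N:6]=[N:7][C@@:11]1(CO)[N:5]=[N:3]2`

The bonds to watch are C11-N5 and N3-C1, in this reaction: `C[C:8]1=[CH:4][C@@H:1]2[N:6]=[N:7][C@@:11]1(CO)[N:5]=[N:3]2>>C[c:8]1[c:11](CO)[n:7][n:6][cH:1][cH:4]1.[N:3]#[N:5]`. The step drawn here, read from left to right, is a retro-Diels-Alder loss of dinitrogen from the bicyclic adduct of an azine and an alkyne. Both of those bonds have to break, and no bond has to form between atoms that start apart. The reactant is a bicyclic molecule with two bridgehead carbons, C1 and C11, joined by three bridges of two atoms each. One bridge is C4 and C8, doubly bonded to each other. The second is N6 and N7, doubly bonded as well. The third is N3 and N5, again doubly bonded, and this is the bridge that leaves. C1 carries a hydrogen and is bonded to C4, N6 and N3. C11 carries a hydroxymethyl group and is bonded to C8, N7 and N5. C8 carries a methyl group and C4 a hydrogen. With C11-N5 and N3-C1 gone, N3 and N5 depart as dinitrogen, and N5-N3, drawn double in the reactant, is its triple bond. The other product is a pyridazine ring, in which C11-N7, C11-C8, C1-N6 and C1-C4 gain double-bond character, while N6-N7 and C8-C4 give up their drawn double bonds. In the steps of this class one molecule passes through the saddle point; either barrier is a height above the reactant at its lowest located minimum; energies, harmonic frequencies and geometries are from B3LYP-D3(BJ)/def2-SVP, the gas ideal, 1 atm, 298.15 K. From electronic to Gibbs free energy a barrier adds three changes: zero-point energy, thermal enthalpy, and entropy times minus the temperature. The correction of -0.9 kcal/mol carries this step's electronic barrier, 1.5 kcal/mol, to the barrier in free energy, 0.6 kcal/mol. The class is counted over 53 steps: their median correction is -0.8 kcal/mol, and four in five of them fall between -1.0 kcal/mol and -0.7 kcal/mol; the step told here lies inside that range. To estimate a further step of this class, take 0.8 kcal/mol off its electronic barrier and expect to be within 0.2 kcal/mol, as for at least four in five counted steps. Here: 0.7 kcal/mol with the median correction, 0.6 kcal/mol by the calculation: 0.1 kcal/mol apart, inside the margin.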